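`C/[N:1]=[N+:7](\C)[N-:8]C(=O)CC#N.[CH:9]#[CH:3]`

The bonds to be made and broken run between the labelled atoms N1, N7, N8, C3 and C9 of the reaction `C/[N:1]=[N+:7](\C)[N-:8]C(=O)CC#N.[CH:9]#[CH:3]>>C[N:1]1[N:7](C)[N:8](C(=O)CC#N)[CH:3]=[CH:9]1`. The step drawn here, read from left to right, is a 1,3-dipolar cycloaddition of an azimine to an alkyne. One reactant, `C/[N:1]=[N+:7](\C)[N-:8]C(=O)CC#N`, is the azimine, a chain of the three nitrogen atoms N1, N7 and N8. N1 is joined to N7 by a double bond and carries a methyl group. N7 bears the formal positive charge and a second methyl group. N8 bears the formal negative charge and a cyanoacetyl group, attached through its carbonyl carbon, with a methylene group between that carbon and the cyano group. The other reactant, `[CH:9]#[CH:3]`, is ethyne, whose carbons C3 and C9 share a triple bond and carry one hydrogen each. The product, `C[N:1]1[CH:9]=[CH:3][N:8](C(=O)CC#N)[N:7]1C`, is a single molecule with a ring of five atoms: N1, N7, N8, C3 and C9. N1-C9 forms at one end of the nitrogen chain and N8-C3 forms at the other, and these two new bonds close the ring. N1-N7 drops to a single bond. C9-C3 drops to a double bond. No pair of bonded atoms is parted. The formal charges on N7 and N8 are absent from the product, which is drawn neutral at every atom. A reaction energy here is the product side's energy less the reactant side's, taken between the separate, relaxed molecules of the two sides; geometries, harmonic frequencies and energies are all computed at B3LYP-D3(BJ)/def2-SVP in the gas phase; throughout this class two molecules become one; 298.15 K, every species an ideal gas at 1 atm. This step's reaction energy: -63.5 kcal/mol in electronic energy, -48.2 kcal/mol in free energy; the correction is +15.3 kcal/mol. Two molecules end as one, so free motion has turned into vibration: the entropy term alone comes to +11.8 kcal/mol; the rest of the correction, +3.5 kcal/mol, is zero-point energy and thermal enthalpy. Class aside, over 22,021 computed steps in which two molecules become one, none larger than 28 non-hydrogen atoms, the median correction is +18.1 kcal/mol, four in five from +16.1 kcal/mol to +19.7 kcal/mol; for a step whose class is not counted, that gives: electronic reaction energy plus 18.1 kcal/mol, margin 2.0 kcal/mol. That count is mostly of cycloadditions, though, and a whole class of any kind can lie outside its margin, often at about 15 kcal/mol. +17.3 kcal/mol is the median correction of 413 counted steps of this one class; four in five of them lie from +15.5 kcal/mol to +18.9 kcal/mol; this step's own correction lies under that range. On a further step of the class the estimate of the reaction energy in free energy is its electronic reaction energy plus 17.3 kcal/mol, give or take 1.8 kcal/mol (how far that range reaches from its median); the two margins come from how far the corrections scatter; the error of the level itself is in neither. For this step the coarser estimate is -45.4 kcal/mol, the computed value -48.2 kcal/mol: 2.8 kcal/mol away, outside the coarser rule's margin of 2.0 kcal/mol. The class's rule, worked likewise: -63.5 kcal/mol plus 17.3 kcal/mol gives -46.2 kcal/mol, 2.0 kcal/mol from the computed -48.2 kcal/mol, outside the class's margin of 1.8 kcal/mol; the nearer estimate is the class's.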